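The bonds to make stand in this step: `CCO/[CH:5]=[CH:2]/[CH:4]=[CH:9]/COC[CH:3]=[CH2:1]>>CCO[C@H:5]1[CH2:1][C@@H:3]2COC[C@H:9]2[CH:4]=[CH:2]1`. C9-C3 forms. C5-C1 forms. That is my count: two new bonds, and no atom leaves. Now the bonds that change without going away. C3-C1 drops to a single bond. C9-C4 drops to a single bond. C2-C5 drops to a single bond. C4-C2 rises to a double bond.

The step drawn here, read from left to right, is an intramolecular Diels-Alder reaction.

I check the rings next. C9 and C3 are already linked through a chain of methylene, oxygen and methylene, so C9-C3 closes a five-membered ring with one oxygen in it. C5-C1 closes a six-membered ring of C5, C1, C3, C9, C4 and C2. C5 keeps its ethoxy group.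

Now the geometry. The saddle point and the minima on both sides were optimised at B3LYP-D3(BJ)/def2-SVP, and at the saddle point the ring fusion is trans. Every other level I use is a single point on those geometries. Three questions are open for me. What does each other level do to the barrier? How high is the barrier at each level? What is the reaction energy at each?

One convention comes before any energy: energies are given in electronic energy at B3LYP-D3(BJ)/def2-SVP in the gas phase and a barrier is counted from the reactant at its lowest located minimum, unless something else is named.

I start with the level that differs from the geometry's own in its basis set alone. With B3LYP-D3(BJ)/def2-SVP as the reference, B3LYP-D3(BJ)/def2-TZVP//B3LYP-D3(BJ)/def2-SVP gives a barrier, counted from the reactant at its lowest located minimum, that is 2.8 kcal/mol higher, in electronic energy in the gas phase. Next I keep the basis set and change the functional. With B3LYP-D3(BJ)/def2-SVP as the reference, ωB97X-D/def2-SVP//B3LYP-D3(BJ)/def2-SVP gives a barrier, counted from the reactant at its lowest located minimum, that is 3.0 kcal/mol higher, in electronic energy in the gas phase. I finish with the level that differs in both. With B3LYP-D3(BJ)/def2-SVP as the reference, M06-2X/6-31G(d)//B3LYP-D3(BJ)/def2-SVP gives a barrier, counted from the reactant at its lowest located minimum, that is 1.7 kcal/mol higher, in electronic energy in the gas phase.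

Now the barriers themselves, in that order of levels. The geometry's own level stands at the head of the list, with a 25.4 kcal/mol barrier at B3LYP-D3(BJ)/def2-SVP in the gas phase, in electronic energy, above the reactant at its lowest located minimum. The change of basis set brings a 28.2 kcal/mol barrier at B3LYP-D3(BJ)/def2-TZVP//B3LYP-D3(BJ)/def2-SVP in the gas phase, in electronic energy, above the reactant at its lowest located minimum. The change of functional brings a 28.4 kcal/mol barrier at ωB97X-D/def2-SVP//B3LYP-D3(BJ)/def2-SVP in the gas phase, in electronic energy, above the reactant at its lowest located minimum. The calculation with both changed gives a 27.1 kcal/mol barrier at M06-2X/6-31G(d)//B3LYP-D3(BJ)/def2-SVP in the gas phase, in electronic energy, above the reactant at its lowest located minimum.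

The third question remains, and I keep the order. I begin from a -26.4 kcal/mol reaction energy at B3LYP-D3(BJ)/def2-SVP in the gas phase, in electronic energy, between the reactant and the product, each at its lowest located minimum. The change of basis set brings a -21.1 kcal/mol reaction energy at B3LYP-D3(BJ)/def2-TZVP//B3LYP-D3(BJ)/def2-SVP in the gas phase, in electronic energy, between the reactant and the product, each at its lowest located minimum. The change of functional brings a -34.5 kcal/mol reaction energy at ωB97X-D/def2-SVP//B3LYP-D3(BJ)/def2-SVP in the gas phase, in electronic energy, between the reactant and the product, each at its lowest located minimum. With both changed, I arrive at a -32.3 kcal/mol reaction energy at M06-2X/6-31G(d)//B3LYP-D3(BJ)/def2-SVP in the gas phase, in electronic energy, between the reactant and the product, each at its lowest located minimum. Outside that comparison, for steps of this kind the more reliable ωB97M-V/def2-TZVP puts the reaction energy about 10 kcal/mol lower than B3LYP-D3(BJ)/def2-TZVP does, which would make it about -31 kcal/mol for this step. ωB97M-V/def2-TZVP also gives this step a barrier of 29.9 kcal/mol.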